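Notes to self on a furan pair. Read the drawing: `C[c:6]1o[c:5](C)[cH:3][cH:2]1.O=C[CH:8]=[CH2:7]>>C[C@@:6]12O[C@@:5](C)([CH:3]=[CH:2]1)[C@@H:8](C=O)[CH2:7]2`. One partner is `C[c:6]1[cH:2][cH:3][c:5](C)o1`, with a methyl group on C5 and another on C6, the two ring carbons where the new bonds form. Hydrogen sits on C2 and on C3, and the ring oxygen joins C5 to C6. The other partner is `[CH2:7]=[CH:8]C=O`: C7 is a methylene end, and C8 carries the formyl group. Second member: `C[c:6]1o[c:5](C)[cH:3][cH:2]1.O=C(C(F)(F)F)[CH:8]=[CH2:7]>>C[C@@:6]12O[C@@:5](C)([CH:3]=[CH:2]1)[C@@H:8](C(=O)C(F)(F)F)[CH2:7]2`. The furan is untouched. Its partner is now `[CH2:7]=[CH:8]C(=O)C(F)(F)F`, with the trifluoroacetyl group on C8. The one change sits directly on an atom that gains a bond, C8, the carbon of C5-C8. C6-C7 forms in the same step, and the reacting atoms make a ring of six.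

The forecaster reasoned that the comparison would come down to the group on C8. It reasoned that the trifluoromethyl group would pull density out of the carbonyl carbon. That carbonyl should then be a better acceptor than the aldehyde carbonyl, with a lower empty frontier orbital. The gap to the filled orbital of the furan should narrow, and charge transfer at the transition state should grow stronger. The forecaster expected some of that gain to be given back near the methyl on C5. It concluded that the electronic effect would dominate and that the trifluoroacetyl member would have the lower barrier. The forecaster also guessed a size for that gap.

What follows is electronic energy at ωB97M-V/def2-TZVP on geometries from B3LYP-D3(BJ)/def2-SVP in the gas phase wherever nothing else is named, with each barrier counted from the separated molecules. The blind forecast that the trifluoroacetyl member would have the lower barrier holds: the barrier in electronic energy above the separated molecules at ωB97M-V/def2-TZVP//B3LYP-D3(BJ)/def2-SVP in the gas phase for the trifluoroacetyl member, 9.4 kcal/mol, is lower than that for the formyl member, 16.3 kcal/mol. For the size of the gap, the blind forecast of 2.5 kcal/mol for the gap by which the trifluoroacetyl member would lie below the other, both barriers taken in electronic energy above the separated molecules at ωB97M-V/def2-TZVP//B3LYP-D3(BJ)/def2-SVP in the gas phase, came out 4.4 kcal/mol too small. Side by side, the barrier in electronic energy above the separated molecules at ωB97M-V/def2-TZVP//B3LYP-D3(BJ)/def2-SVP in the gas phase of the trifluoroacetyl member lies 6.9 kcal/mol below that of the formyl member.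

Now the transition states, bond by bond. For these, bond orders are Wiberg bond orders in the IAO basis and charges are IAO charges, at B3LYP-D3(BJ)/def2-SVP. The changed group sits on C8. The bond to ask about is C5-C8, which closes at that atom. C5-C8 at the transition state of the formyl member, 2.58 Å, is shorter than that bond at the transition state of the trifluoroacetyl member, 2.68 Å. The other new bond is C6-C7, at the methylene end. Here and on the reacting carbons, the two members are about the same in the C6-C7 distance, the charge on C6, the charge on C5, the charge on C7 and the charge on C8, all at the transition state.

Each member on its own now. Within the formyl member, C6-C7 at the transition state of the formyl member, 1.88 Å, is shorter than C5-C8, 2.58 Å, and C6-C7 is further along than C5-C8 at the transition state of the formyl member. In the trifluoroacetyl member, C5-C8 at the transition state of the trifluoroacetyl member, 2.68 Å, is longer than C6-C7, 1.90 Å, and at the transition state of the trifluoroacetyl member, C6-C7 is further along than C5-C8. Placing each saddle point on its path, the transition state of the formyl member is central, while the transition state of the trifluoroacetyl member is early. As for where the step ends, the reaction energy in electronic energy between the separate, relaxed molecules of the two sides at ωB97M-V/def2-TZVP//B3LYP-D3(BJ)/def2-SVP in the gas phase for the formyl member, -13.1 kcal/mol, is higher than that for the trifluoroacetyl member, -15.0 kcal/mol.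

And the C5-C8 distance at the transition state: does it go along with the barrier here?

In this pair the lower barrier in electronic energy above the separated molecules at ωB97M-V/def2-TZVP//B3LYP-D3(BJ)/def2-SVP in the gas phase goes with the longer C5-C8 distance at the transition state.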